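What sits on the reacting atoms? One partner is `[CH:2]#[N+:8][CH2-:3]`, a nitrile ylide with three heavy atoms in a row. C2 carries one hydrogen and a triple bond to N8, N8 bears a formal positive charge, and C3 is a methylene end with a formal negative charge. Neither end of this chain carries anything but hydrogen.

And on the other partner? It is `CC(=O)N[C:4](C)=[CH2:9]`, and its double bond joins C4 and C9. C4 carries a methyl group and the nitrogen of an acetamide group, and that nitrogen also bears one hydrogen. C9 is a plain methylene end with two hydrogens.

Which atoms end up joined? The product is `CC(=O)N[C@@:4]1(C)[CH:2]=[N:8][CH2:3][CH2:9]1`. Its labels run around the ring as C4, C2, N8, C3, C9 and back to C4. This is a five-membered ring. The ylide's carbon C2, with its one hydrogen, has joined the substituted carbon C4, and the methylene end C3 has joined the methylene end C9.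

What happens to the drawn bonds? Two bonds form, C2-C4 and C3-C9, and C4-C9 drops to a single bond. The triple bond of the ylide appears in the product as a carbon-nitrogen double bond, and C2 keeps its hydrogen. The formal charges of the ylide are gone from the drawing of the product.

What does C4 carry at the end? It bears four groups other than hydrogen: the methyl group, the acetamide nitrogen, C2 and C9. It is the one stereocentre drawn in the product. No bond inside the acetamide group changes.

Energies are electronic, at B3LYP-D3(BJ)/def2-SVP; the barrier is counted from the complex of the two partners; each number in a solvent rests on single points at the gas-phase geometries and is set against the gas phase; 0.5 kcal/mol or less counts as about the same. For this joining of C2 to C4 and C3 to C9, the calculation finds a barrier of 15.4 kcal/mol in the gas phase.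

For acetonitrile, the conductor-like model raises the barrier by 0.9 kcal/mol; SMD raises it by 1.1 kcal/mol. For toluene, the conductor-like model raises the barrier by 0.5 kcal/mol; SMD raises it by 0.8 kcal/mol: the first counts as about the same as in the gas phase. Between the two solvents in the conductor-like model the barrier differs by 0.4 kcal/mol, which counts as about the same.

Charges are IAO charges. The labelled atoms are C2, N8 and C3 of the ylide and C4 and C9 of the alkene unit, and at them C2-C4 and C3-C9 form while C4-C9 drops to a single bond. Signs aside, the labelled atoms bear 0.11 e less charge at the transition state than at the reactant end of the path. In every 100 steps computed alike whose labelled atoms bear over 0.10 e less charge, signs aside, at the transition state, acetonitrile in the conductor-like model lowers the barrier in 31, raises it in 32 and leaves it about the same in 37: this step belongs to the 32 with the higher barrier; in SMD acetonitrile raises this step's barrier.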